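The forecaster's first thought went to the drawing itself, `C/[N:5]=[C:8](\C)[O:3][c:1]1ccc(C2CC2)cc1>>C[N:5]([C:8](C)=[O:3])[c:1]1ccc(C2CC2)cc1`. As drawn, from left to right, this step is a Chapman rearrangement.

Anyone can read the main lines off the structures. On the left, C1 of the benzene ring is bonded to O3, and N5 is doubly bonded to C8. On the right, C1 is bonded to N5, and O3 is doubly bonded to C8. So C1-N5 forms, C1-O3 breaks, O3-C8 rises to a double bond and C8-N5 drops to a single bond. N5 carries a methyl group on both sides, C8 carries another, and a cyclopropyl group stands across the ring from C1.

The forecaster pictured the lone pair on N5 attacking C1 while C1-O3 stretched. It reasoned that C1 would have to take on negative charge during the shift. It judged that the cyclopropyl group would do nothing to help with that charge. The methyl group on N5 should leave the nitrogen a reasonable attacker. The forecaster also thought that O3 leaving as part of the new carbonyl group would help. Even so, it judged a shift of this kind to be costly by its very nature. The forecaster argued that the geometry would force both partial bonds to be substantially developed at once. It guessed a figure for the barrier and a figure for each of the two lengths, and it expected a central transition state.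

Now for the calculation, and for the height of the climb. What follows is electronic energy at ωB97M-V/def2-TZVP on geometries from B3LYP-D3(BJ)/def2-SVP in the gas phase wherever nothing else is named, with each barrier counted from the reactant at its lowest located minimum. Five methods on the same structures give a direct reading: the barrier in electronic energy above the reactant at its lowest located minimum in the gas phase, always with the saddle point and the minima on both sides as optimised at B3LYP-D3(BJ)/def2-SVP, comes to 41.7 kcal/mol at B3LYP-D3(BJ)/def2-SVP, 42.1 kcal/mol at B3LYP/6-31G(d), 40.0 kcal/mol at PBE0-D3(BJ)/def2-TZVP, 42.2 kcal/mol at ωB97X-D/6-311+G(d,p) and 42.2 kcal/mol at ωB97M-V/def2-TZVP. The blind forecast of 38.0 kcal/mol for the barrier in electronic energy above the reactant at its lowest located minimum at ωB97M-V/def2-TZVP//B3LYP-D3(BJ)/def2-SVP in the gas phase lies 4.2 kcal/mol under the calculated value. The step as a whole comes with a reaction energy of -17.9 kcal/mol in electronic energy between the separate, relaxed molecules of the two sides at ωB97M-V/def2-TZVP//B3LYP-D3(BJ)/def2-SVP in the gas phase.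

Next comes the geometry of the saddle point. Following the new bond, the computed path has C1-N5 at 1.43 Å at the product end of the path and C1-N5 at 1.84 Å at the transition state. The forecast of 2.00 Å for C1-N5 is 0.16 Å longer than the calculated value. For the breaking bond, the path has C1-O3 at 1.38 Å at the reactant end of the path and C1-O3 at 1.72 Å at the transition state. The forecast of 1.88 Å for C1-O3 is 0.16 Å longer than the calculated value.

How far have the bonds come at that point? Bond orders are Wiberg bond orders in the IAO basis and charges are IAO charges, at B3LYP-D3(BJ)/def2-SVP. The optimised structure has a C1-N5 bond order of 0.51 at the transition state and a C1-O3 bond order of 0.56. Around C8 it shows an O3-C8 bond order of 1.28 and a C8-N5 bond order of 1.56. In terms of progress, C1-N5 has covered 49% of the way to its product bond order, and C1-O3 has covered 43% of the way to its product bond order. The two forming and breaking bonds have made 46% of their change in bond order on average, and the calculation assigns the saddle point a synchronicity of 0.94 at the transition state. Along the path the bonds change in one stage. The blind forecast that the transition state would be central holds: the transition state is central.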